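Exam question: follow the step `COC(=O)[C:11]1=[CH:9][C@@H:10]2[C:8](=O)[O:6][C@H:7]1[C:1](C)=[C:4]2SC>>COC(=O)[c:11]1[cH:9][cH:10][c:4](SC)[c:1](C)[cH:7]1.O=[C:8]=[O:6]` along its path, and state which bonds change, where the transition state lies and in what order the changing bonds move.

Answer: C10 and C7 are the two bridgehead carbons of the reactant, and each bears one hydrogen. Three bridges join them. One holds C8 and O6: C8 is a carbonyl carbon bonded to C10, and O6 links C8 to C7. Another holds C9 and C11, joined by a double bond; C9 is bonded to C10, and C11, bonded to C7, bears the methyl ester group. The remaining bridge holds C4 and C1, also joined by a double bond; C4, bonded to C10, bears the methylthio group, and C1, bonded to C7, bears a methyl group.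

As drawn, from left to right, this step is a retro-Diels-Alder loss of carbon dioxide from the bicyclic adduct of a 2-pyrone and an alkyne.

Throughout, the bond orders are of Wiberg's kind, in the IAO basis. As drawn, two bonds break, C10-C8 and C7-O6, and the bridge of C8 and O6 leaves as carbon dioxide, in which O6-C8 rises to a double bond. What remains is a benzene ring bearing the ester group, the methylthio group and the methyl group. Within that ring C10-C9, C10-C4, C11-C7 and C7-C1 gain double-bond character.

The energies come next, and the level is B3LYP-D3(BJ)/def2-SVP in the gas phase and the energies are given in electronic energy, unless something else is named; a barrier is counted from the minimum at the reactant end of the path. The two bonds to watch are C10-C8 and C7-O6: at 26% of the stretch of the path in which the bonds change the electronic energy at B3LYP-D3(BJ)/def2-SVP in the gas phase is 12.4 kcal/mol above the minimum at the reactant end of the path, with C10-C8 at 1.65 Å (bond order 0.77), C7-O6 at 1.84 Å (0.56).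

Where does the transition state lie? The transition state lies at 33% of the stretch of the path in which the bonds change. How high is it? The calculation finds a barrier in electronic energy above the minimum at the reactant end of the path at B3LYP-D3(BJ)/def2-SVP in the gas phase that comes to 13.1 kcal/mol. Right beside it stands a barrier in electronic energy above the minimum at the reactant end of the path at ωB97M-V/def2-TZVP//B3LYP-D3(BJ)/def2-SVP in the gas phase that comes to 18.2 kcal/mol.

How far have the bond changes come at the transition state? Judged by how far the bond changes have come at the transition state, 36% on average (under 40% early, over 60% late), the transition state is early; the per cent of the stretch says where it lies on the way, which is another measure. Of C7-O6 and C10-C8, which has moved further at that point? C7-O6 is further along than C10-C8 at the transition state.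

Do the two bonds change together or one after the other? Along the path C10-C8 lags behind C7-O6. In figures, C7-O6 reaches half of its change at 34% of the stretch of the path in which the bonds change, and C10-C8 reaches half of its change at 54% of that stretch. Along the path the bonds change in one stage.

Now C10-C8 and C7-O6 once more: at 96% of the stretch of the path in which the bonds change the electronic energy at B3LYP-D3(BJ)/def2-SVP in the gas phase is 24.2 kcal/mol below the minimum at the reactant end of the path, with C10-C8 at 2.34 Å (bond order 0.09), C7-O6 at 2.41 Å (0.02). At 96% of that stretch the path is not yet at its end: the energy there lies 28.4 kcal/mol above the minimum at the product end of the path. The step has a reaction energy of -52.6 kcal/mol in electronic energy between the minima at the two ends of the path at B3LYP-D3(BJ)/def2-SVP in the gas phase.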